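The bonds that have to be made and broken are read off the labelled reaction `O=[C:6]=[CH:3]C(F)(F)F.CC(C)[CH:4]=[O:9]>>CC(C)[C@H:4]1[C@H:3](C(F)(F)F)[C:6](=O)[O:9]1`. As drawn, from left to right, this step is a [2+2] cycloaddition of a ketene with a carbonyl compound to a beta-lactone. Two bonds form, C3-C4 and C6-O9, and none breaks. C3-C6 drops to a single bond, and C4-O9 drops to a single bond. Each molecule therefore brings one double bond to the change: C3-C6 in the ketene and C4-O9 in the aldehyde. The ketene `O=[C:6]=[CH:3]C(F)(F)F` is a chain of three atoms, an oxygen, C6 and C3, joined by two double bonds. C6 has these two neighbours and no others. C3 bears one hydrogen and a trifluoromethyl group. The oxygen on C6 carries no label, and its double bond to C6 stands on both sides of the arrow. The aldehyde `CC(C)[CH:4]=[O:9]` has C4 doubly bonded to O9, and C4 also bears one hydrogen and an isopropyl group. O9 has no neighbour other than C4. New in the product `CC(C)[C@H:4]1[C@H:3](C(F)(F)F)[C:6](=O)[O:9]1` is a four-membered ring of C3, C4, O9 and C6. C6 now bears the ring oxygen O9 beside its carbonyl oxygen, C3 and C4 are bonded to each other, and O9 links C4 to C6. The trifluoromethyl group on C3 and the isopropyl group on C4 thus stand on neighbouring ring atoms, and each of these two carbons is drawn with a defined configuration.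

Barriers from the separated molecules, in electronic energy, in the gas phase, on geometries optimised at B3LYP-D3(BJ)/def2-SVP. From B3LYP-D3(BJ)/def2-SVP to B3LYP-D3(BJ)/def2-TZVP this step's barrier goes from 17.4 kcal/mol to 20.7 kcal/mol: by +3.3 kcal/mol. Its class, 357 steps computed alike, has a median of +3.0 kcal/mol for that change, with eight of ten from +2.2 kcal/mol to +4.1 kcal/mol: this step lies inside that span. Add the class's median to a barrier at B3LYP-D3(BJ)/def2-SVP: in eight of ten or more of these steps the sum lay within 1.1 kcal/mol of the barrier at B3LYP-D3(BJ)/def2-TZVP; on a next step of the class allow for as much. On this step itself 17.4 kcal/mol with the median added gives 20.4 kcal/mol, 0.3 kcal/mol from the 20.7 kcal/mol at B3LYP-D3(BJ)/def2-TZVP: within that allowance.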